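Bonds to make and break, on the drawing `N#[C:4][c:9]1occ[n:2]1>>N#[C:4][n:2]1cc[o+][c-:9]1`: N2-C4 forms and C9-C4 breaks. The steps of one class all share one pattern of changing bonds between the same elements; in this step a carbon-nitrogen bond forms and a carbon-carbon bond breaks; the members are steps that start from one molecule, taken from two public data sets and computed anew. The class takes in which changing bonds share an atom and leaves out all else in a structure; in size the members go up to 10 non-hydrogen atoms. The starting molecule is an oxazole with a cyano group on it, and it carries no formal charges. Its five-membered ring holds one oxygen, the nitrogen N2 and three carbons, and C9 is the carbon that lies between the oxygen and N2. C9 bears the cyano group through C4, which is triple-bonded to the nitrogen at the end of the group. The other two ring carbons bear one hydrogen each and link the oxygen to N2. N2 bears neither a hydrogen nor a substituent. The cyano group passes from C9 to N2, the ring atom next to it. At the saddle point the reacting atoms C4, C9 and N2 form a ring of three atoms. In the product, N2 bears the cyano group, while C9 has lost its substituent, gained no hydrogen and bears a formal negative charge. The ring oxygen bonded to C9 bears a formal positive charge, which leaves the molecule neutral overall. Barriers from the minimum at the reactant end of the path, in electronic energy, in the gas phase, on geometries optimised at B3LYP-D3(BJ)/def2-SVP. From M06-2X/def2-TZVP to ωB97M-V/def2-TZVP this step's barrier goes from 84.4 kcal/mol to 85.2 kcal/mol: by +0.8 kcal/mol. Over 297 steps of the class, computed alike, that change has a median of -0.6 kcal/mol; its middle eight tenths run from -1.4 kcal/mol to +2.3 kcal/mol: this step lies inside that span. The class's median move, -0.6 kcal/mol, is smaller than the allowance, so it is the allowance that counts; the barrier at ωB97M-V/def2-TZVP of a next step computed alike is estimated by its barrier at M06-2X/def2-TZVP with the class's median added, give or take 2.9 kcal/mol: it held in eight of ten or more of these steps. This step itself: 84.4 kcal/mol at M06-2X/def2-TZVP against 85.2 kcal/mol at ωB97M-V/def2-TZVP, 0.8 kcal/mol apart; with the median added 83.8 kcal/mol, 1.4 kcal/mol apart: within the allowance; here the barrier at M06-2X/def2-TZVP taken as it is lies nearer than the sum. This step belongs to the 297 steps counted.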